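Question: which bonds change in this step, and how high is its barrier? In `CO[C:7]1=[CH:2][C@@H:5]([SiH3:9])[CH:8]=[CH:4]1>>CO[C:7]1=[CH:4][C@H:8]([SiH3:9])[CH:5]=[CH:2]1`, a silyl group and a hydrogen sit on C5, and a methoxy group sits on C7, two ring bonds from C5 by way of C2. As drawn, from left to right, this step is a [1,5]-sigmatropic shift of a silyl group around a cyclopentadiene ring.

The reactant is built on a ring of five carbon atoms, running C7, C2, C5, C8, C4 around the ring, with its two double bonds at C7-C2 and C8-C4. C5 is the one ring carbon with four single bonds: to C2, to C8, to Si9 and to its hydrogen. Si9 carries three hydrogens besides its bond to C5. C2, C4 and C8 each bear one hydrogen, and C7 bears the oxygen of the methoxy group. C8, the carbon that takes up Si9, is a direct ring neighbour of C5 and bears only its hydrogen beyond the ring in the reactant.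

Si9-C5 breaks and Si9-C8 forms. C5-C2 rises to a double bond, and C4-C7 rises to a double bond. C8-C4 drops to a single bond, and C7-C2 drops to a single bond. The methoxy group keeps all its bonds.

In the product, C8 is the ring carbon with four single bonds, bearing the silyl group and a hydrogen, and C5 bears one hydrogen as a member of a double bond. Read without labels, the two drawn structures have one connectivity and opposite configurations at the carbon bearing silicon, so the product is the mirror image of the reactant.

Counted from the reactant at its lowest located minimum: electronic energies, gas phase, geometries from B3LYP-D3(BJ)/def2-SVP throughout. This step's barrier reads 14.5 kcal/mol at M06-2X/def2-TZVP and 15.6 kcal/mol at ωB97M-V/def2-TZVP, a move by +1.1 kcal/mol. For that change the class's median is +1.0 kcal/mol over 212 steps computed alike; eight of ten lie between +0.7 kcal/mol and +1.1 kcal/mol; this step lies at the upper edge of that span. For a next step of this class computed alike: add the class's median to the barrier at M06-2X/def2-TZVP and allow for 0.3 kcal/mol: so near the sum came to the barrier at ωB97M-V/def2-TZVP in eight of ten or more of these steps. For this step too the sum came within the allowance: 15.5 kcal/mol, 0.1 kcal/mol from its barrier at ωB97M-V/def2-TZVP.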